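`Fc1ccc([N:3]=[N+:9]=[N-:1])cc1.N#CC[CH:2]=[CH2:8]>>N#CC[C@H:2]1[N:1]=[N:9][N:3](c2ccc(F)cc2)[CH2:8]1`

`C[Si](C)(C)[N:3]=[N+:9]=[N-:1].N#CC[CH:2]=[CH2:8]>>C[Si](C)(C)[N:3]1[N:9]=[N:1][C@@H:2](CC#N)[CH2:8]1`

The two reactions drawn here belong to one class: read from left to right, each is a 1,3-dipolar cycloaddition of an azide to an alkene.

Apart from the hand drawn at C2 in the products, which is arbitrary since each reaction gives both enantiomers, the single change between the two drawings is the group on N3: the 4-fluorophenyl member has a benzene ring there, with fluorine on the carbon opposite the azide, and the trimethylsilyl member has a silicon atom carrying three methyl groups. Everything else on the page is common to both reactions. Each azide is a straight run of three nitrogens, N3, N9 and N1, with N9 in the middle. N9 is drawn with a formal plus charge and N1, at the free end, with a formal minus charge. The partner is a small terminal alkene. C8 is its methylene end, and C2, the inner alkene carbon, bears a methylene group that ends in a cyano group.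

Two bonds form: N3-C8 and N1-C2. The C8-C2 double bond drops to a single bond, and the N3-N9 double bond drops to a single bond. The changed group stands directly on N3, one of the two nitrogens that takes on a new bond to carbon. The cyano group stands further off, one carbon away from C2. Each product is a triazoline, a ring of five atoms running N3, N9, N1, C2, C8, with a double bond between N9 and N1. Every atom of both partners ends up in the product, with the group from the azide on ring nitrogen N3 and the cyano-bearing arm on ring carbon C2.

Each structure is the one optimised at B3LYP-D3(BJ)/def2-SVP, whatever the level of its energy; the kind of energy and the medium stay the same throughout: electronic energy, in the gas phase; gaps of 1.0 kcal/mol or less are left uncalled; for either member a barrier is the height above the separated molecules.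

At B3LYP/def2-SVP the barrier is 19.9 kcal/mol for the 4-fluorophenyl member and 22.6 kcal/mol for the trimethylsilyl member; between the two lies a gap of 2.7 kcal/mol, the 4-fluorophenyl member being the lower.

At B3LYP-D3(BJ)/def2-SVP one finds a barrier of 11.7 kcal/mol for the 4-fluorophenyl member and of 13.4 kcal/mol for the trimethylsilyl member; between the two lies a gap of 1.7 kcal/mol, the 4-fluorophenyl member being the lower.

The barriers move by -8.2 kcal/mol for the 4-fluorophenyl member and by -9.2 kcal/mol for the trimethylsilyl member between B3LYP/def2-SVP and B3LYP-D3(BJ)/def2-SVP; the gap, the trimethylsilyl member's barrier less the 4-fluorophenyl member's, goes from +2.7 kcal/mol to +1.7 kcal/mol: a move of 1.0 kcal/mol.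

Over 648 counted pairs, made of 640 reactions of this class, a barrier's move has a median size of 7.5 kcal/mol, a gap's move one of 0.6 kcal/mol, and eight of ten gaps move by no more than 1.2 kcal/mol; counted over the 355 pairs whose gap is called at B3LYP/def2-SVP: the same order at B3LYP-D3(BJ)/def2-SVP in 294, the other order in 1, too close to call in 60; the count takes in this pair too.

For a further pair of this class, the gap at B3LYP/def2-SVP stands for the gap at B3LYP-D3(BJ)/def2-SVP, give or take 1.2 kcal/mol in eight cases of ten; a barrier by itself moves by 7.5 kcal/mol in the median, at least twice as far as a gap (0.6 kcal/mol); what is counted is what the change of level does to a pair's gap, not the error of either level.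

This pair's own move of the gap, 1.0 kcal/mol, lies within the 1.2 kcal/mol that covers eight cases of ten; the order of the two holds, with the 4-fluorophenyl member the lower at B3LYP/def2-SVP as at B3LYP-D3(BJ)/def2-SVP.

How often such an estimate holds was counted on some computed cases of the class; for further cases it may hold less often.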